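At the reactant end of the path, before any bond has started to change, the molecule is an open-chain diene carrying one aryl ring, and the reaction as drawn is `Fc1cccc([C:7]([CH2:5][CH2:9][CH:6]=[CH2:4])=[CH2:8])c1>>Fc1cccc([C:7](=[CH2:5])[CH2:8][CH2:4][CH:6]=[CH2:9])c1`. The step drawn here, read from left to right, is a Cope rearrangement. Read along the labels of the reactant, C8 is a methylene end joined by a double bond to C7. C7 also holds the aryl ring and a single bond to C5. C5 and C9 are two methylene carbons in a row, and C9 is joined to C6, which bears one hydrogen and a double bond to the second methylene end, C4. The carbons C8, C7, C5, C9, C6 and C4 thus make an unbranched chain with a double bond at each terminus and the single bond C9-C5 in its middle. The aryl ring is a benzene ring with a fluorine atom meta to C7. C4, C5, C8 and C9 carry two hydrogens each. One bond forms and one breaks. The new bond C4-C8 joins the two methylene ends of the chain, and C9-C5 breaks, which parts the two methylene carbons in its middle. The double bonds shift in the same step: C7-C8 drops to a single bond, C5-C7 rises to a double bond, C4-C6 drops to a single bond and C6-C9 rises to a double bond. In the product, C7 holds the aryl ring, a double bond to C5, now a methylene end, and a single bond to C8. C8 is bonded to C4, C4 to C6, and C6 by a double bond to C9, the other new methylene end. The chain now runs C5, C7, C8, C4, C6, C9: again six carbons with a double bond at each terminus and the aryl ring on the second carbon from one end. Read without the labels, reactant and product are one compound, and the labels alone tell them apart. At the saddle point the reacting atoms C4, C6, C9, C5, C7 and C8 form a ring of six atoms, a chair, and of these atoms C7 alone bears a group other than hydrogen, the aryl ring. A bond's progress is the share made of its change in Wiberg bond order from end to end of the path; the energies, electronic, in the gas phase, at B3LYP-D3(BJ)/def2-SVP, count from the minimum at the reactant end of the path. This step's barrier is 29.7 kcal/mol and its reaction energy -0.1 kcal/mol. The saddle point in numbers: C4-C8 1.80 Å (bond order 0.67) and C9-C5 1.79 Å (bond order 0.68). On the mean the two forming and breaking bonds have come 49% of their way at the saddle point; the 509 steps of its class computed alike show a median of 49%, eight of ten between 47% and 53%: this step lies inside that span. Cut in two at their median reaction energy, -2.0 kcal/mol, these steps part so: the half with the lower reaction energies has its saddle points at a median of 48%, the other half at 50%: in this class the bonds have come less far at the saddle points of the steps with the lower reaction energies; this step is of the half with the higher reaction energies. Over 87 classes computed alike the classes' saddle points lie at a median of 27% in the most downhill third of the classes, by their median reaction energies (-107.9 kcal/mol to -31.5 kcal/mol), of 39% in the middle third and of 51% in the third at the uphill end (-9.5 kcal/mol to +39.7 kcal/mol); this step's class, at -2.0 kcal/mol, stands in the last third; for related steps textbooks know this direction, the more downhill the earlier the saddle point, as the Hammond postulate. In this step's class the bonds have come within 4 points of the class's median in eight of ten or more of the steps: so much to allow for on a next step of the class; less far the lower that next step's reaction energy.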